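What does it cost a silyl group to change carbons within one molecule? The step in question is `COC/[CH:4]=[CH:2]/[CH2:3][SiH:8](C)C>>COC[C@H:4]([CH:2]=[CH2:3])[SiH:8](C)C`.

The step drawn here, read from left to right, is a 1,3-silyl shift of an allylsilane.

Start with the drawn structures. In the reactant, Si8 carries two methyl groups and one hydrogen, and it is bonded to the methylene carbon C3. C3 is joined to C2, and C2 is double-bonded to C4, which bears the methoxymethyl group. In the product, Si8 sits on C4, and C4 also holds the methoxymethyl group and a vinyl group whose terminal methylene is C3. Si8-C4 forms and Si8-C3 breaks. C3-C2 rises to a double bond, and C2-C4 drops to a single bond. The silicon atom therefore has to reach across the three-carbon chain to its far end.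

Where does the silicon atom stand between the two end carbons at the saddle point? The calculation has an Si8-C3 distance of 1.91 Å at the reactant end of the path and an Si8-C4 distance of 1.92 Å at the product end of the path. For the saddle point itself, with a single imaginary frequency of 365i cm-1, Si8-C4 at the transition state, 2.37 Å, and Si8-C3, 2.36 Å, are about the same.

Distances are one description of this structure, and bond orders are another: by bond order is meant the Wiberg bond order in the IAO basis, by charge the IAO charge, at B3LYP-D3(BJ)/def2-SVP. How far has each bond travelled? The optimised structure has an Si8-C4 bond order of 0.25 at the transition state and an Si8-C3 bond order of 0.24. Si8-C4 has made 27% of its change in bond order, and Si8-C3 has made 75% of its change in bond order. Si8-C3 is further along than Si8-C4 at the transition state. What has happened in the carbon chain between these two contacts? It carries a C3-C2 bond order of 1.30 at the transition state and a C2-C4 bond order of 1.30.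

Where, then, does this structure lie between reactant and product? The two forming and breaking bonds have made 51% of their change in bond order on average, and the saddle point is central. The path runs in one stage.

Which way does charge move as the silicon atom reaches C4? The calculation places 0.96 e on Si8 at the reactant end of the path and 1.06 e on Si8 at the transition state. The carbon that receives the silicon atom has -0.18 e on C4 at the reactant end of the path and -0.30 e on C4 at the transition state.

That leaves the cost asked about at the outset, and what follows is enthalpy at ωB97M-V/def2-TZVP on geometries from B3LYP-D3(BJ)/def2-SVP in the gas phase wherever nothing else is named, with each barrier counted from the reactant at its lowest located minimum. Crossing this saddle point takes a barrier in enthalpy above the reactant at its lowest located minimum at ωB97M-V/def2-TZVP//B3LYP-D3(BJ)/def2-SVP in the gas phase that comes to 47.2 kcal/mol. The step ends with a reaction energy in enthalpy between the separate, relaxed molecules of the two sides at ωB97M-V/def2-TZVP//B3LYP-D3(BJ)/def2-SVP in the gas phase that comes to 0.8 kcal/mol.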